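`O=[S@@:9]1[CH2:4][CH:2]=[CH:3][CH2:5][O:7]1>>O=[S:9]=[O:7].[CH2:4]=[CH:2][CH:3]=[CH2:5]`

`C[Si](C)(C)C[C:2]1=[CH:3][CH2:5][O:7][S@@:9](=O)[CH2:4]1>>C[Si](C)(C)C[C:2]([CH:3]=[CH2:5])=[CH2:4].O=[S:9]=[O:7]`

The two reactions drawn here belong to one class: read from left to right, each is a retro-hetero-Diels-Alder loss of sulfur dioxide from a sultine to a diene.

The hydrogen member and the (trimethylsilyl)methyl member share one ring of six atoms, running S9, C4, C2, C3, C5, O7 and closed by the O7-S9 bond. In both molecules S9 carries an oxygen outside the ring, a double bond joins C2 and C3, and C4 and C5 are methylene carbons. The one change is the group on C2. In the hydrogen member C2 bears a hydrogen. In the (trimethylsilyl)methyl member it bears a methylene carbon attached to a silicon with three methyl groups. The bond changes are the same in both reactions. C4-S9 and C5-O7 break, and no new bond forms between atoms that were unbonded. C4-C2 and C3-C5 each rise to a double bond, O7-S9 rises to a double bond, and C2-C3 drops to a single bond. C2 is an end of neither breaking bond. It stands next to C4, an end of the breaking C4-S9 bond, and it is an end of C4-C2 and C2-C3. The products are sulfur dioxide, built from S9, O7 and the oxygen outside the ring, and a diene with the chain C4, C2, C3, C5. That diene is butadiene for the hydrogen member and butadiene carrying the group on C2 for the (trimethylsilyl)methyl member.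

All barriers here come from one level, B3LYP-D3(BJ)/def2-SVP, in the gas phase; both kinds of energy are computed on one set of geometries, optimised at B3LYP-D3(BJ)/def2-SVP, with the harmonic frequencies from there; either member's barrier starts from the reactant at its lowest located minimum; a gap is called only where it is larger than 1.0 kcal/mol; the free energies are for 298.15 K, each molecule taken as an ideal gas at 1 atm.

For the hydrogen member the barrier in electronic energy is 21.5 kcal/mol, for the (trimethylsilyl)methyl member it is 19.5 kcal/mol: the (trimethylsilyl)methyl member has the lower barrier, by 2.0 kcal/mol.

The hydrogen member's barrier stands at 19.5 kcal/mol and the (trimethylsilyl)methyl member's at 17.2 kcal/mol in free energy, a gap of 2.3 kcal/mol with the (trimethylsilyl)methyl member as the lower.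

With the change of the kind of energy the hydrogen member's barrier moves by -2.0 kcal/mol and the (trimethylsilyl)methyl member's by -2.3 kcal/mol; taken as the (trimethylsilyl)methyl member's barrier less the hydrogen member's, the gap is -2.0 kcal/mol in electronic energy and -2.3 kcal/mol in free energy, a move of 0.3 kcal/mol.

For the 289 pairs counted in this class, which 249 reactions make up, the same change of the kind of energy moves a barrier by 1.9 kcal/mol in the median and a pair's gap by 0.3 kcal/mol, sizes without sign; eight of ten gaps move by 0.6 kcal/mol or less; 148 of the pairs have a gap that is called in electronic energy: in free energy the order is kept in 138 of these, turned round in none and too close to call in 10; this pair is one of those counted.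

Should a further pair of this class come up, take the gap in electronic energy as the estimate of the gap in free energy, usually to within 0.6 kcal/mol; a single barrier is another matter: its median move, 1.9 kcal/mol, is at least twice the gap's, 0.3 kcal/mol; these numbers are on the change of the kind of energy alone, not on how true the harmonic treatment is.

Here the gap moves by 0.3 kcal/mol, which is within the allowance of 0.6 kcal/mol; the (trimethylsilyl)methyl member has the lower barrier in electronic energy and in free energy alike: the order holds.

How often such an estimate holds was counted on some computed cases of the class; for further cases it may hold less often.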